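`C1CC([C:5]#[N+:8][S-:3])C1.CC(C)(C)[C:7]#[CH:1]`

On the nitrile sulfide, C5 carries a cyclobutyl group through one ring carbon; on the alkyne, C7 carries a tert-butyl group and C1 carries a hydrogen. The step as drawn: `C1CC([C:5]#[N+:8][S-:3])C1.CC(C)(C)[C:7]#[CH:1]>>CC(C)(C)[c:7]1[c:5](C2CCC2)[n:8][s:3][cH:1]1`. As drawn, from left to right, this step is a 1,3-dipolar cycloaddition of a nitrile sulfide to an alkyne. In the nitrile sulfide, C5 is triple-bonded to N8, N8 bears a formal plus charge, and S3, bonded to N8, bears a formal minus charge. The alkyne is terminal, with its triple bond between C7 and C1. Two bonds form: C5-C7 joins the nitrile carbon to the alkyne carbon bearing the tert-butyl group, and S3-C1 joins the sulfur to the alkyne carbon bearing the hydrogen. The product is a neutral isothiazole, a five-membered ring running S3, N8, C5, C7, C1. The triple bonds C5-N8 and C7-C1 of the reactants are both ring bonds in the product. There the cyclobutyl group on C5 and the tert-butyl group on C7 stand on neighbouring ring carbons. Every barrier here is an electronic energy at B3LYP-D3(BJ)/def2-SVP; barriers are heights above the separated molecules; the structures are the gas-phase ones throughout, and a solvent model is laid on them in single-point calculations. From the gas phase to a conductor-like polarizable continuum model of acetonitrile this step's barrier goes from 11.0 kcal/mol to 14.6 kcal/mol, and the shift is +3.6 kcal/mol. With 413 steps of this class counted, the shift of the barrier has +2.5 kcal/mol as its median and +1.9 kcal/mol to +3.8 kcal/mol as the span of eight in ten; this step is one of the counted; it lies within that span. For a further step that belongs to this class, its barrier in the gas phase plus 2.5 kcal/mol stands for the one in the conductor-like model of acetonitrile; the margin on that is 1.3 kcal/mol (so far does the span reach from its median); such a margin leaves the continuum model's own error aside; at 1.3 kcal/mol the margin is over half of the median's 2.5 kcal/mol: the rule says which way the barrier shifts rather than how far. With this step's own numbers the rule reads 11.0 kcal/mol plus 2.5 kcal/mol, or 13.5 kcal/mol; the barrier computed in the conductor-like model of acetonitrile is 14.6 kcal/mol, and that leaves 1.1 kcal/mol, inside the margin; with nothing added the gap would be 3.6 kcal/mol.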